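I start from the drawing: `C[C:6]1=[CH:11][CH2:7][CH2:10][CH:1]=[C:3]1C=O.N#C/[CH:12]=[CH:13]/C#N>>C[c:6]1[cH:11][cH:7][cH:10][cH:1][c:3]1C=O.N#C[CH2:12][CH2:13]C#N`. Partner A is `C[C:6]1=[CH:11][CH2:7][CH2:10][CH:1]=[C:3]1C=O`, which bears C1, H7, C3, C6, C7, H10, C10 and C11, and partner B is `N#C/[CH:12]=[CH:13]/C#N`, which bears C12 and C13. I read partner A atom by atom. Its ring has six atoms. C7 and C10 are neighbours in that ring, and both are saturated carbons. H7 sits on C7 and H10 sits on C10. C7 is joined to C11, which carries a hydrogen and is double-bonded to C6. C6 bears the methyl group. C10 is joined to C1, which carries a hydrogen and is double-bonded to C3. C3 bears the formyl group. So both substituents stand two atoms away from the carbons that lose hydrogen. In partner B, C12 and C13 share the double bond, and each of them bears a cyano group.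

The step drawn here, read from left to right, is a transfer of two hydrogens from a dihydroarene to an alkene, drawn as one step.

Now I list the changes. H7-C7 and C10-H10 break. H7-C12 and H10-C13 form. C12-C13 drops to a single bond. That gives me my questions. Do both hydrogens move in one stage, or does one leave alone? How far has each bond come at the saddle point? Which partner gives electrons? What does the bending cost? How high is the climb, and where does the step end?

I fix the ends of the path. The bonds that break start from H7-C7 measuring 1.10 Å at the reactant end of the path and C10-H10 measuring 1.11 Å. The new bonds finish with H7-C12 measuring 1.10 Å at the product end of the path and H10-C13 measuring 1.10 Å. Now the saddle point itself. The optimised structure has lengths of 1.45 Å for H7-C12 and 1.52 Å for H10-C13 and 1.31 Å for H7-C7 and 1.27 Å for C10-H10 at the transition state.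

Next I need a measure of progress. The charges are IAO charges and the bond orders are of Wiberg's kind, in the IAO basis, at B3LYP-D3(BJ)/def2-SVP. On average the four forming and breaking bonds stand at 40% of their change in bond order at the transition state, and the saddle point is early.

Do the two ring bonds part company on the way? Along the path H7-C7 and C10-H10 change together. The path has a single stage.

Which way does the charge run? Partner A has given up 0.28 e of charge at the transition state, and partner B has taken up 0.28 e of charge at the transition state. I check the frontier orbitals next. The gap from the HOMO of partner B to the LUMO of partner A at B3LYP-D3(BJ)/def2-SVP, 6.7 eV, is larger than the gap from the HOMO of partner A to the LUMO of partner B at B3LYP-D3(BJ)/def2-SVP, 3.0 eV.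

Now I turn to energies. The setting, unless another is named: electronic energy, ωB97M-V/def2-TZVP//B3LYP-D3(BJ)/def2-SVP, the gas phase, with a barrier measured from the separated molecules. What does each partner pay to reach its saddle-point shape? The electronic distortion energy of partner B at B3LYP-D3(BJ)/def2-SVP in the gas phase, 12.1 kcal/mol, is smaller than that of partner A, 32.5 kcal/mol. What does the contact between them pay back? The 32.5 kcal/mol of electronic energy to distort partner A, the 12.1 kcal/mol of electronic energy to distort partner B and the electronic interaction energy of -24.7 kcal/mol between them add up to the barrier of 19.9 kcal/mol in electronic energy above the separated molecules at B3LYP-D3(BJ)/def2-SVP in the gas phase.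

I want the height across methods, since I have several. On the geometries optimised at B3LYP-D3(BJ)/def2-SVP, the saddle point's and those of the minima on both sides, the barrier in electronic energy above the separated molecules in the gas phase comes to 19.9 kcal/mol at B3LYP-D3(BJ)/def2-SVP, 30.6 kcal/mol at B3LYP/6-31G(d), 16.6 kcal/mol at PBE0-D3(BJ)/def2-SVP, 27.0 kcal/mol at ωB97X-D/6-311+G(d,p) and 30.8 kcal/mol at ωB97M-V/def2-TZVP.

One question remains: where does the step end? The calculation arrives at a reaction energy of -38.0 kcal/mol at ωB97M-V/def2-TZVP//B3LYP-D3(BJ)/def2-SVP in the gas phase, in electronic energy, between the separate, relaxed molecules of the two sides.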